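What happens to the bonds in the step `C[B:7](C)[CH2:8][C:9](c1cccnc1)=[O:2]>>C[B:7](C)[O:2][C:9](c1cccnc1)=[CH2:8]`, and what barrier does this step carry in two kinds of calculation?

In the reactant, B7 bears two methyl groups and the methylene carbon C8. C8 has two hydrogens and is also bonded to the carbonyl carbon C9, and C9 carries the carbonyl oxygen O2 and a pyridine ring. As drawn, from left to right, this step is a 1,3-shift of boron from carbon to oxygen in an alpha-boryl ketone.

The reactant is a ketone with a dimethylboryl group on the carbon next to the carbonyl carbon. Its pyridine ring has six ring atoms, one of them nitrogen, and it is joined to the ketone through a ring carbon one atom removed from that nitrogen. Neither side of the arrow carries a formal charge. The atoms that react make up the chain B7, C8, C9, O2, and the two ends of this chain, B7 and O2, are unbonded in the reactant.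

One bond forms, one breaks, and two change their order. B7-O2 forms and joins the two ends of the chain. B7-C8 breaks. C8-C9 rises to a double bond. C9-O2 drops to a single bond. Both methyl groups stay on boron, the pyridine ring stays on C9, and both hydrogens stay on C8, so boron has three substituents on each side of the arrow.

In the product, O2 links B7 to C9, and C8 is the methylene end of the new double bond to C9, which also bears the pyridine ring.

On geometries from B3LYP-D3(BJ)/def2-SVP throughout: electronic energies in the gas phase, with barriers from the reactant at its lowest located minimum. 9.8 kcal/mol at B3LYP-D3(BJ)/def2-SVP, 11.5 kcal/mol at B3LYP-D3(BJ)/def2-TZVP: this step's barrier moves by +1.7 kcal/mol between the two. Of its class 64 steps are computed alike: for them that move has a median of +1.4 kcal/mol, and eight of ten lie between +0.7 kcal/mol and +1.7 kcal/mol: this step lies at the upper edge of that span. The barrier at B3LYP-D3(BJ)/def2-SVP with the class's median added came within 0.7 kcal/mol of the barrier at B3LYP-D3(BJ)/def2-TZVP in eight of ten or more of these steps: allow for as much on a next step of the class. This step's own sum, 11.2 kcal/mol, misses its barrier at B3LYP-D3(BJ)/def2-TZVP by 0.3 kcal/mol: within the allowance; taken as it is, the barrier at B3LYP-D3(BJ)/def2-SVP misses that at B3LYP-D3(BJ)/def2-TZVP by 1.7 kcal/mol; this step is one of the 64 steps counted.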